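Question: how high is the barrier for joining this fluorinated diene to this aldehyde, and how far does the number differ from level to level?

The reaction as drawn is `C[C:2](=[CH2:8])[C:3](F)=[CH2:1].Clc1ccc(C[CH:7]=[O:6])cc1>>C[C:2]1=[C:3](F)[CH2:1][O:6][C@@H:7](Cc2ccc(Cl)cc2)[CH2:8]1`. In the diene, C2 carries a methyl group and C3 carries fluorine, and these two carbons link the methylene ends C8 and C1. In the aldehyde, C7 carries a hydrogen and a methylene group bearing a para-chlorophenyl ring, and O6 is the carbonyl oxygen. Two bonds form, C8-C7 and C1-O6. C8-C2 drops to a single bond, C3-C1 drops to a single bond and C7-O6 drops to a single bond, while C2-C3 rises to a double bond. As drawn, from left to right, this step is a hetero-Diels-Alder reaction of a diene with a heterodienophile.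

The saddle point and the minima on both sides were optimised at B3LYP-D3(BJ)/def2-SVP, and every other level here is a single point on those geometries. At the saddle point the reacting atoms form a ring of six atoms, and the shape is exo. How high does the saddle point lie at each level? What reaction energy does each level give?

Here the level is B3LYP-D3(BJ)/def2-SVP in the gas phase, energies are told in electronic energy and a barrier is measured from the separated molecules, save where something else is named. The calculation starts from a 19.7 kcal/mol barrier above the separated molecules, in electronic energy at B3LYP-D3(BJ)/def2-SVP in the gas phase. The single points begin with a 23.7 kcal/mol barrier above the separated molecules, in electronic energy at B3LYP-D3(BJ)/def2-TZVP//B3LYP-D3(BJ)/def2-SVP in the gas phase. The next one yields a 20.5 kcal/mol barrier above the separated molecules, in electronic energy at PBE0-D3(BJ)/def2-TZVP//B3LYP-D3(BJ)/def2-SVP in the gas phase. Another single point brings a 26.5 kcal/mol barrier above the separated molecules, in electronic energy at ωB97X-D/def2-TZVP//B3LYP-D3(BJ)/def2-SVP in the gas phase. Then comes a 26.0 kcal/mol barrier above the separated molecules, in electronic energy at ωB97M-V/def2-TZVP//B3LYP-D3(BJ)/def2-SVP in the gas phase. The series closes with a 22.6 kcal/mol barrier above the separated molecules, in electronic energy at M06-2X/6-31G(d)//B3LYP-D3(BJ)/def2-SVP in the gas phase.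

Now the reaction energies, taken in the same order of levels. The balance of the two sides opens with a reaction energy of -28.4 kcal/mol between the separate, relaxed molecules of the two sides, in electronic energy at B3LYP-D3(BJ)/def2-SVP in the gas phase. Beside it stands a reaction energy of -21.3 kcal/mol between the separate, relaxed molecules of the two sides, in electronic energy at B3LYP-D3(BJ)/def2-TZVP//B3LYP-D3(BJ)/def2-SVP in the gas phase. The next entry is a reaction energy of -31.4 kcal/mol between the separate, relaxed molecules of the two sides, in electronic energy at PBE0-D3(BJ)/def2-TZVP//B3LYP-D3(BJ)/def2-SVP in the gas phase. Then comes a reaction energy of -27.4 kcal/mol between the separate, relaxed molecules of the two sides, in electronic energy at ωB97X-D/def2-TZVP//B3LYP-D3(BJ)/def2-SVP in the gas phase. The computed series continues with a reaction energy of -28.1 kcal/mol between the separate, relaxed molecules of the two sides, in electronic energy at ωB97M-V/def2-TZVP//B3LYP-D3(BJ)/def2-SVP in the gas phase. It closes with a reaction energy of -33.8 kcal/mol between the separate, relaxed molecules of the two sides, in electronic energy at M06-2X/6-31G(d)//B3LYP-D3(BJ)/def2-SVP in the gas phase.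

What remains is the distance of each single point from the level of the geometry, level by level. To begin with, from B3LYP-D3(BJ)/def2-SVP to B3LYP-D3(BJ)/def2-TZVP//B3LYP-D3(BJ)/def2-SVP the barrier, counted from the separated molecules, rises by 4.0 kcal/mol; both barriers are in electronic energy in the gas phase. In the next case, from B3LYP-D3(BJ)/def2-SVP to PBE0-D3(BJ)/def2-TZVP//B3LYP-D3(BJ)/def2-SVP the barrier, counted from the separated molecules, moves by 0.8 kcal/mol: the two values count as about the same; both barriers are in electronic energy in the gas phase. For the third single point, from B3LYP-D3(BJ)/def2-SVP to ωB97X-D/def2-TZVP//B3LYP-D3(BJ)/def2-SVP the barrier, counted from the separated molecules, rises by 6.8 kcal/mol; both barriers are in electronic energy in the gas phase. For the fourth, from B3LYP-D3(BJ)/def2-SVP to ωB97M-V/def2-TZVP//B3LYP-D3(BJ)/def2-SVP the barrier, counted from the separated molecules, rises by 6.3 kcal/mol; both barriers are in electronic energy in the gas phase. Finally, from B3LYP-D3(BJ)/def2-SVP to M06-2X/6-31G(d)//B3LYP-D3(BJ)/def2-SVP the barrier, counted from the separated molecules, rises by 2.9 kcal/mol; both barriers are in electronic energy in the gas phase.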